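In the step `c1ccc([C:4](COC/[CH:8]=[CH:3]/[CH:6]=[CH2:2])=[CH2:7])nc1>>c1ccc([C@@:4]23COC[C@@H:8]2[CH:3]=[CH:6][CH2:2][CH2:7]3)nc1`, C4 bears a pyridine ring, attached through the carbon next to the ring nitrogen, and is doubly bonded to C7, a methylene end. C4 is also linked to C8 by a tether of two methylene groups flanking an oxygen atom. C8 opens a chain of four carbons, C8, C3, C6 and C2, with double bonds at C8-C3 and C6-C2 in the drawing, and C2 is the methylene end of that chain. C2-C7 and C8-C4 are the two bonds that form. In the drawn product, C6-C3 rises to a double bond, while C2-C6, C3-C8 and C7-C4 each drop to a single bond. The product carries a six-membered carbocycle fused to a five-membered ring that contains the oxygen. The step drawn here, read from left to right, is an intramolecular Diels-Alder reaction. The optimised saddle point is cis where the two rings meet.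

How high is the barrier of this saddle point, and from which minimum is it counted? How far does the number move between levels, and how far between media? A convention comes first: what follows is electronic energy at ωB97M-V/def2-TZVP on geometries from B3LYP-D3(BJ)/def2-SVP in the gas phase wherever nothing else is named, with each barrier counted from the reactant at its lowest located minimum. On that footing, the calculation assigns the step a barrier of 22.8 kcal/mol in electronic energy above the reactant at its lowest located minimum at ωB97M-V/def2-TZVP//B3LYP-D3(BJ)/def2-SVP in the gas phase.

The reactant end of the path offers a starting point of its own. From there, the same saddle point carries a barrier of 20.3 kcal/mol in electronic energy above the minimum at the reactant end of the path at ωB97M-V/def2-TZVP//B3LYP-D3(BJ)/def2-SVP in the gas phase.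

Now the levels, side by side: with the saddle point and the minima on both sides kept as optimised at B3LYP-D3(BJ)/def2-SVP, the barrier in electronic energy above the reactant at its lowest located minimum in the gas phase comes to 17.5 kcal/mol at B3LYP-D3(BJ)/def2-SVP, 22.5 kcal/mol at M06-2X/def2-TZVP, 21.4 kcal/mol at ωB97X-D/def2-SVP and 22.8 kcal/mol at ωB97M-V/def2-TZVP. What separates each of two of these from the level of the geometries? In electronic energy in the gas phase, the change from B3LYP-D3(BJ)/def2-SVP to M06-2X/def2-TZVP//B3LYP-D3(BJ)/def2-SVP raises the barrier, counted from the reactant at its lowest located minimum, by 5.0 kcal/mol. Next, in electronic energy in the gas phase, the change from B3LYP-D3(BJ)/def2-SVP to ωB97X-D/def2-SVP//B3LYP-D3(BJ)/def2-SVP raises the barrier, counted from the reactant at its lowest located minimum, by 3.9 kcal/mol.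

Continuum media come last, with three shifts at hand. Going from the gas phase to a conductor-like polarizable continuum model of toluene at B3LYP-D3(BJ)/def2-SVP, in electronic energy, moves the barrier, counted from the reactant at its lowest located minimum, by 0.7 kcal/mol, which counts as about the same. Next, going from the gas phase to the SMD (solvation model based on density) continuum model of toluene at B3LYP-D3(BJ)/def2-SVP, in electronic energy, moves the barrier, counted from the reactant at its lowest located minimum, by 0.4 kcal/mol, which counts as about the same. Lastly, going from the gas phase to a conductor-like polarizable continuum model of acetonitrile at B3LYP-D3(BJ)/def2-SVP, in electronic energy, raises the barrier, counted from the reactant at its lowest located minimum, by 1.3 kcal/mol.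

Where does the step lead? It ends at `C1=C[C@H]2COC[C@@]2(c2ccccn2)CC1`. The step has a -39.5 kcal/mol reaction energy in electronic energy between the minima at the two ends of the path at ωB97M-V/def2-TZVP//B3LYP-D3(BJ)/def2-SVP in the gas phase. It also has a -34.8 kcal/mol reaction energy in electronic energy between the minima at the two ends of the path at B3LYP-D3(BJ)/def2-SVP in the gas phase.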